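`C[C:6](C)=[CH:9]F.Fc1ccc([C:5](=[O:4])[O:8][OH:1])cc1`

Look at what sits on the alkene. C6 carries two methyl groups, and C9 carries a fluorine and a hydrogen. In the partner, a para-fluorophenyl ring is attached at C5, C5 is double-bonded to O4 and single-bonded to O8, and O8 is joined to O1, which carries H1. The step as drawn is `C[C:6](C)=[CH:9]F.Fc1ccc([C:5](=[O:4])[O:8][OH:1])cc1>>C[C:6]1(C)[C@H:9](F)[O:1]1.Fc1ccc([C:5]([OH:4])=[O:8])cc1`. The step drawn here, read from left to right, is an epoxidation of an alkene by a peracid (the Prilezhaev reaction). Reading the two sides against each other, C6-O1 and C9-O1 form, and these two bonds tie O1 to the alkene carbons. H1-O4 forms as well. O1-H1 and O1-O8 break.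

The forecaster reasoned that the two methyl groups on C6 would make the alkene a good nucleophile toward O1. It reasoned that the fluorine on C9 would partly offset that. The forecaster thought the para-fluorophenyl ring would make O1 a little more electrophilic. From these effects the forecaster inferred a figure for the barrier. The proton H1 was expected to stay on O1 at the transition state. It would then cross to O4 after O1-O8 had broken. So O1-O8 should change before O1-H1. The forecaster reasoned that both new carbon-oxygen bonds would be only partly made at the transition state. The forecaster concluded that the transition state would be early and closer to the reactant side. A proton shift past the barrier was thought to make the path run in two stages through one saddle.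

In what follows, energies are given in electronic energy at B3LYP-D3(BJ)/def2-SVP in the gas phase and a barrier is counted from the complex of the two partners, unless something else is named. Throughout, the bond orders are of Wiberg's kind, in the IAO basis.

For the bonds around O1, 4% into the stretch of the path in which the bonds change, the electronic energy at B3LYP-D3(BJ)/def2-SVP in the gas phase stands at 8.6 kcal/mol above the complex of the two partners; C6-O1 is 2.45 Å long (bond order 0.05), C9-O1 is 2.38 Å long (0.06), H1-O4 is 1.71 Å long (0.11), O1-H1 is 1.00 Å long (0.75), O1-O8 is 1.51 Å long (0.89).

Where does the transition state lie? The transition state comes at 36% of the stretch of the path in which the bonds change. The blind forecast that the transition state would be early holds: at the transition state the several forming and breaking bonds stand, on average, at 26% of their change in bond order; under 40% counts as early and over 60% as late, so it is early; the per cent of the stretch measures something else, the place on the way.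

How high is that point? The calculation gives a barrier that comes to 25.4 kcal/mol above the complex of the two partners, in electronic energy at ωB97M-V/def2-TZVP//B3LYP-D3(BJ)/def2-SVP in the gas phase. On the path itself it finds a barrier that comes to 16.0 kcal/mol above the complex of the two partners, in electronic energy at B3LYP-D3(BJ)/def2-SVP in the gas phase. The blind forecast of 14.0 kcal/mol for the barrier in electronic energy above the complex of the two partners at B3LYP-D3(BJ)/def2-SVP in the gas phase was 2.0 kcal/mol too low, which counts as a hit.

Do the bonds change together or one after the other? Along the path O1-O8 changes before H1-O4, and along the path H1-O4 and O1-H1 change together. As to the sequence of the two bonds on O1, the blind forecast that O1-O8 would change before O1-H1 along the path holds: along the path O1-H1 lags behind O1-O8. On the carbon side, C9-O1 has made half of its change by 54% of the stretch of the path in which the bonds change, and C6-O1 has made half of its change by 58% of that stretch. O1-O8 has made half of its change by 39% of that stretch. The blind forecast that the path would run in two stages does not hold: the path has a single stage.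

For H1 and its two oxygens, O1 and O4, 99% into the stretch of the path in which the bonds change, the electronic energy at B3LYP-D3(BJ)/def2-SVP in the gas phase stands at 37.9 kcal/mol below the complex of the two partners; C6-O1 is 1.67 Å long (bond order 0.76), C9-O1 is 1.47 Å long (0.93), H1-O4 is 1.00 Å long (0.70), O1-H1 is 1.62 Å long (0.15), O1-O8 is 2.32 Å long (0.02).

From the point at 99% of that stretch the energy has 25.0 kcal/mol yet to fall to the minimum at the product end of the path. The step as a whole has a -62.9 kcal/mol reaction energy between the minima at the two ends of the path, in electronic energy at B3LYP-D3(BJ)/def2-SVP in the gas phase.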